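In `C[N-:5][N+:3]#[C:7]C(F)(F)F.C[C:9](C)=[N:1]CC#N>>C[N:5]1[N:3]=[C:7](C(F)(F)F)[N:1](CC#N)[C:9]1(C)C` two bonds have to be made, C7-N1 and N5-C9. The step drawn here, read from left to right, is a 1,3-dipolar cycloaddition of a nitrile imine to an imine. The nitrile imine `C[N-:5][N+:3]#[C:7]C(F)(F)F` offers an open chain of three reacting atoms, N5, N3 and C7. N5 bears a methyl group and the formal negative charge. N3 stands between N5 and C7 and bears the formal positive charge. C7 is tied to N3 by a triple bond as drawn and carries a trifluoromethyl group. The imine `C[C:9](C)=[N:1]CC#N` brings two reacting atoms, C9 and N1, joined by a double bond. C9 bears two methyl groups, and N1 bears a cyanomethyl group. The product `C[N:5]1[N:3]=[C:7](C(F)(F)F)[N:1](CC#N)[C:9]1(C)C` is one neutral molecule built on a five-membered ring of three nitrogen atoms and two carbon atoms. In this ring the new bond C7-N1 joins the carbon that carries the trifluoromethyl group to the nitrogen that carries the cyanomethyl group. The new bond N5-C9 joins the nitrogen that carries the methyl group to the carbon that carries two methyl groups. C7-N3 is triple in the reactant and double in the product. N1-C9 drops to a single bond. No pair of atoms bonded in the reactants is parted on the product side: what is gone is one bond of each of these two multiple bonds, along with the two formal charges. C9 ends up with four single bonds, to two methyl carbons, N1 and N5. One set of geometries, optimised at B3LYP-D3(BJ)/def2-SVP, serves both levels; all energies are electronic energies in the gas phase; a reaction energy is the difference between the separate, relaxed molecules of the two sides. From M06-2X/def2-TZVP to ωB97M-V/def2-TZVP this step's reaction energy goes from -61.4 kcal/mol to -64.0 kcal/mol: a shift of -2.6 kcal/mol. Within the class, over 49 counted steps, shifts run from -3.2 kcal/mol to -1.9 kcal/mol in eight cases of ten, with a median of -2.6 kcal/mol; among those counted, this step lies inside that span. Given a further step of the class, the estimate of the reaction energy at ωB97M-V/def2-TZVP is the value at M06-2X/def2-TZVP less 2.6 kcal/mol, give or take 0.7 kcal/mol, that span's farthest reach from its median; that margin is on the change of level alone. Worked on this step, -61.4 kcal/mol less 2.6 kcal/mol makes -64.0 kcal/mol: the value at ωB97M-V/def2-TZVP, to the tenth.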